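Notes to self, one step, forecast against calculation. The forecaster could see the structures, the bonds that change, the level and the medium, and it could see no number of the calculation. The reaction as drawn is `FC(F)[CH2:5][OH:3].FC(F)[C:6](c1ccccc1Cl)=[O:1]>>FC(F)[CH:5]=[O:3].FC(F)[C@@H:6](c1ccccc1Cl)[OH:1]`. The step drawn here, read from left to right, is an uncatalysed transfer of two hydrogens from an alcohol to a carbonyl group. Naming the two molecules: partner A is `[OH:3][CH2:5]C(F)F`, which bears O3, H5, C5 and H3, and partner B is `[O:1]=[C:6](c1ccccc1Cl)C(F)F`, which bears O1 and C6.

Reading the drawing: the left side holds an alcohol and a ketone, the right side an aldehyde and an alcohol. C5 carries H5, O3 and a difluoromethyl group, and O3 carries H3. C6 is double-bonded to O1 and carries a difluoromethyl group and a chlorinated phenyl ring. On the right, the former H5 is bonded to C6 and the former H3 to O1. Two bonds form, H5-C6 and H3-O1, and two break, H5-C5 and O3-H3. C5-O3 rises to a double bond and C6-O1 drops to a single bond.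

The forecaster reasoned that H5 would cross as a hydride from C5 to C6 while H3 crossed as a proton from O3 to O1. With no metal or base present, both hydrogens would have to move together. The forecaster thought that the difluoromethyl group next to C5 would make H5 a poor hydride. The substituents on C6 were expected to make that carbon a readier acceptor. The loss of conjugation with the ring should cost some stabilisation. The forecaster judged the energy balance to be close to even and slightly uphill. A hydride passing between two carbons should meet poor support for charge separation, and the forecaster reasoned that the barrier would be set there. At the saddle point H5 should stand close to midway between C5 and C6, with H5-C5 stretched. H3 should sit between two oxygens close to each other, and H3-O1 should be short already. The forecaster concluded that near-balanced energy and two roughly midway hydrogens would make the transition state central.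

Now the computed structures, geometry ahead of energy. On the C5 side the calculation takes the breaking bond from H5-C5 at 1.11 Å at the reactant end of the path to H5-C5 at 1.35 Å at the transition state. The forecast of 1.35 Å for H5-C5 turned out exactly right, which counts as a hit. On C6 the new bond runs from H5-C6 at 1.36 Å to H5-C6 at 1.10 Å at the product end of the path. At O3 the optimised structures run from O3-H3 at 0.97 Å at the reactant end of the path to O3-H3 at 1.22 Å at the transition state. At O1 the new bond runs from H3-O1 at 1.16 Å to H3-O1 at 0.97 Å at the product end of the path. The blind forecast of 1.15 Å for H3-O1 at the transition state turned out 0.01 Å too short, which counts as a hit.

Next, the bonding itself. By bond order is meant the Wiberg bond order in the IAO basis, by charge the IAO charge, at B3LYP-D3(BJ)/def2-SVP. On the breaking side, the bond order of O3-H3 at the transition state, 0.40, is smaller than that of H5-C5, 0.46. On the forming side, the bond order of H5-C6 at the transition state, 0.45, and that of H3-O1, 0.47, are about the same. For the two carbon-oxygen bonds the optimised structure shows a bond order of 1.34 for C5-O3 at the transition state and a bond order of 1.27 for C6-O1. Counting progress on the breaking side, H5-C5 has covered 50% of the way to its product bond order, and O3-H3 has covered 53% of the way to its product bond order. For the new bonds, H5-C6 has covered 49% of the way to its product bond order, and H3-O1 has covered 54% of the way to its product bond order. On average the four forming and breaking bonds stand at 52% of their change in bond order. The blind forecast that the transition state would be central holds: the transition state is central. As for the path as a whole, the path has a single stage. Along the path O3-H3 and H5-C5 change together, and along the path H3-O1 and H5-C6 change together. Between the molecules, partner A has given up 0.20 e of charge at the transition state, and partner B has taken up 0.20 e of charge at the transition state.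

Energy closes these notes. The level is ωB97M-V/def2-TZVP//B3LYP-D3(BJ)/def2-SVP in the gas phase, the energies are given in electronic energy and a barrier is counted from the complex of the two partners, unless something else is named. The step as drawn carries a reaction energy of 1.7 kcal/mol between the minima at the two ends of the path, in electronic energy at ωB97M-V/def2-TZVP//B3LYP-D3(BJ)/def2-SVP in the gas phase. A first figure for the climb is a barrier that comes to 30.5 kcal/mol above the complex of the two partners, in electronic energy at B3LYP-D3(BJ)/def2-SVP in the gas phase. Splitting the climb by partner: the 51.6 kcal/mol of electronic energy to distort partner A, the 16.6 kcal/mol of electronic energy to distort partner B and the electronic interaction energy of -47.5 kcal/mol between them add up to the barrier of 20.7 kcal/mol in electronic energy above the separated molecules at B3LYP-D3(BJ)/def2-SVP in the gas phase. The depth of the complex is no sharp number here: in a double-zeta basis close partners borrow each other's basis functions, and that lowers both the complex and the transition state by a few kcal/mol against the separated molecules. Side by side, the electronic distortion energy of partner B at B3LYP-D3(BJ)/def2-SVP in the gas phase, 16.6 kcal/mol, is smaller than that of partner A, 51.6 kcal/mol. Then two continuum media, one sentence each. Going from the gas phase to the SMD (solvation model based on density) continuum model of acetonitrile at B3LYP-D3(BJ)/def2-SVP, in electronic energy, raises the barrier, counted from the separated molecules, by 3.3 kcal/mol. Going from the gas phase to the SMD (solvation model based on density) continuum model of toluene at B3LYP-D3(BJ)/def2-SVP, in electronic energy, raises the barrier, counted from the separated molecules, by 2.2 kcal/mol. For the barrier itself, the calculation arrives at a barrier that comes to 37.1 kcal/mol above the complex of the two partners, in electronic energy at ωB97M-V/def2-TZVP//B3LYP-D3(BJ)/def2-SVP in the gas phase. The blind forecast of 38.0 kcal/mol for the barrier in electronic energy above the complex of the two partners at ωB97M-V/def2-TZVP//B3LYP-D3(BJ)/def2-SVP in the gas phase turned out 0.9 kcal/mol too high, which counts as a hit.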